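Which groups sit on or next to the reacting atoms in `CCC(=O)[N-:4][N+:1](C)=[CH2:9].c1csc([C:5]#[CH:8])c1>>CCC(=O)[N:4]1[N:1](C)[CH2:9][C:5](c2cccs2)=[CH:8]1`?

As drawn, from left to right, this step is a 1,3-dipolar cycloaddition of an azomethine imine to an alkyne.

The reacting part of the azomethine imine on the left is a chain of three atoms: C9, N1 and N4. C9 is a methylene end with two hydrogens. N1, the middle atom, carries a methyl group and the formal positive charge. N4 carries a propanoyl group, bound through its carbonyl carbon, and the formal negative charge.

What does the alkyne bring? Its reacting atoms are C5 and C8, joined by a triple bond. C5 bears a thiophene ring, attached through the ring carbon next to sulfur. C8 is the terminal carbon and bears one hydrogen.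

Which atoms meet? C9-C5 forms, joining the methylene end to the carbon that bears the thiophene ring. N4-C8 forms, joining the nitrogen that bears the propanoyl group to the carbon that bears the hydrogen.

What stands on the right? The product is one neutral molecule with a five-membered ring of N4, N1, C9, C5 and C8, in which the two nitrogens are neighbours.

Which bonds are gone? None in full. C9-N1, double on the left, drops to a single bond. C5-C8, triple on the left, is a double bond in the ring. The product carries neither formal charge.

The two reaction energies told here are taken between the separate, relaxed molecules of the two sides, as the product side's energy less the reactant side's; throughout this class two molecules become one; the level is B3LYP-D3(BJ)/def2-SVP in the gas phase, for geometries and harmonic frequencies too. The electronic reaction energy of this step, -66.0 kcal/mol, becomes -61.8 kcal/mol with zero-point energy: the correction amounts to +4.2 kcal/mol. Zero-point energy is what vibrations hold even at absolute zero; two molecules end as one, so free motion has turned into further vibrations, and the product side holds more zero-point energy. Taking every class together, over 22,029 computed steps in which two molecules become one, none larger than 28 non-hydrogen atoms, the correction has a median of +4.5 kcal/mol, and four in five lie between +3.4 kcal/mol and +5.6 kcal/mol; a step of an unknown class can go by this: add 4.5 kcal/mol to its electronic reaction energy, give or take 1.1 kcal/mol. That margin comes from the classes counted, most of them cycloadditions, and holds less often outside them. For the 137 steps counted in this class alone the correction has a median of +4.4 kcal/mol and spans +4.0 kcal/mol to +4.7 kcal/mol in four cases of five; this step's own correction lies inside that range. The reaction energy with zero-point energy of a further step of this class is estimated by its electronic reaction energy plus 4.4 kcal/mol, the margin being 0.4 kcal/mol, as far as that range reaches from the median; the two margins come from how far the corrections scatter; the error of the level itself is in neither. The coarser rule, worked on this step, gives -61.5 kcal/mol where the calculation has -61.8 kcal/mol: 0.3 kcal/mol apart, inside the coarser rule's margin of 1.1 kcal/mol. The class's rule on this step: -66.0 kcal/mol plus 4.4 kcal/mol gives -61.6 kcal/mol, 0.2 kcal/mol from the computed -61.8 kcal/mol, inside the class's margin of 0.4 kcal/mol; of the two the class's rule lands nearer.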